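`C[C:5](=[O:6])[C@@H:8](c1ccco1)[SiH:3](C)C`

A: Start with the reacting atoms. C8 carries a furan ring, a hydrogen and a silyl group, Si3, which bears two methyl groups and a hydrogen. Next to it sits C5, a carbonyl carbon with a methyl group and O6.

B: Draw the step.

A: `C[C:5](=[O:6])[C@@H:8](c1ccco1)[SiH:3](C)C>>C/[C:5]([O:6][SiH:3](C)C)=[CH:8]\c1ccco1`

B: And in words?

A: As drawn, from left to right, this step is a 1,3-shift of a silyl group from carbon to oxygen.

B: Which bonds change?

A: Si3-O6 forms and Si3-C8 breaks, while C8-C5 rises to a double bond and C5-O6 drops to a single bond.

B: What would one expect from the structures alone?

A: The forecaster pictured silicon bound to both C8 and O6 in a cyclic arrangement. It reasoned that silicon would tolerate five-coordination, but that the ring and partial charge separation would still cost energy. The forecaster reasoned that the furan ring would delocalize negative charge on C8. It assumed that the compact silyl group would expand its coordination easily.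

B: And the overall energy?

A: The forecaster argued that a much stronger silicon-oxygen bond would replace the silicon-carbon bond. It reasoned that trading a carbon-oxygen double bond for a weaker carbon-carbon double bond would offset part of that gain. The forecaster concluded that the net would be downhill, and that conjugation with the furan ring would add to it.

B: Then set the convention.

A: What follows is electronic energy at ωB97M-V/def2-TZVP on geometries from B3LYP-D3(BJ)/def2-SVP in the gas phase wherever nothing else is named, with each barrier counted from the reactant at its lowest located minimum.

B: How high is the climb?

A: The calculation finds a barrier in electronic energy above the reactant at its lowest located minimum at ωB97M-V/def2-TZVP//B3LYP-D3(BJ)/def2-SVP in the gas phase that comes to 27.0 kcal/mol.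

B: And the forecast for it?

A: The blind forecast of 28.0 kcal/mol for the barrier in electronic energy above the reactant at its lowest located minimum at ωB97M-V/def2-TZVP//B3LYP-D3(BJ)/def2-SVP in the gas phase was 1.0 kcal/mol too high, which counts as a hit.

B: What is zero-point energy?

A: It is the vibrational energy that a molecule keeps even in its lowest vibrational state. With that term included, the step has a barrier in electronic energy with zero-point energy above the reactant at its lowest located minimum at ωB97M-V/def2-TZVP//B3LYP-D3(BJ)/def2-SVP in the gas phase that comes to 26.0 kcal/mol.

B: Enthalpy?

A: There we have a barrier in enthalpy above the reactant at its lowest located minimum at ωB97M-V/def2-TZVP//B3LYP-D3(BJ)/def2-SVP in the gas phase that comes to 25.7 kcal/mol.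

B: Free energy?

A: The next entry is a barrier in free energy (harmonic, 1 atm) above the reactant at its lowest located minimum at ωB97M-V/def2-TZVP//B3LYP-D3(BJ)/def2-SVP in the gas phase that comes to 26.3 kcal/mol.

B: The low modes?

A: Their treatment brings us to a barrier in free energy (low modes after Grimme, 1 atm) above the reactant at its lowest located minimum at ωB97M-V/def2-TZVP//B3LYP-D3(BJ)/def2-SVP in the gas phase that comes to 26.3 kcal/mol.

B: And the standard state?

A: Here stand a barrier in free energy (harmonic, 1 M) above the reactant at its lowest located minimum at ωB97M-V/def2-TZVP//B3LYP-D3(BJ)/def2-SVP in the gas phase that comes to 26.3 kcal/mol and a barrier in free energy (low modes after Grimme, 1 M) above the reactant at its lowest located minimum at ωB97M-V/def2-TZVP//B3LYP-D3(BJ)/def2-SVP in the gas phase that comes to 26.3 kcal/mol.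

B: Is there a second starting point?

A: The path itself offers a barrier in electronic energy above the minimum at the reactant end of the path at ωB97M-V/def2-TZVP//B3LYP-D3(BJ)/def2-SVP in the gas phase that comes to 27.0 kcal/mol.

B: Where does the step lead?

A: The molecules show a reaction energy of -11.0 kcal/mol in electronic energy between the separate, relaxed molecules of the two sides at ωB97M-V/def2-TZVP//B3LYP-D3(BJ)/def2-SVP in the gas phase. The blind forecast of -18.0 kcal/mol for the reaction energy in electronic energy between the separate, relaxed molecules of the two sides at ωB97M-V/def2-TZVP//B3LYP-D3(BJ)/def2-SVP in the gas phase was 7.0 kcal/mol too low. The path has a reaction energy of -10.2 kcal/mol in electronic energy between the minima at the two ends of the path at ωB97M-V/def2-TZVP//B3LYP-D3(BJ)/def2-SVP in the gas phase. The geometry method reports a reaction energy of -10.1 kcal/mol in electronic energy between the minima at the two ends of the path at B3LYP-D3(BJ)/def2-SVP in the gas phase.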